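`O=S([N:7]1[CH2:6][CH2:5][CH:4]([CH2:3][CH2:2]1)[C@H:1]1CC[C@H](C)CC1)(=O)c1ccc(OC)cc1`

I begin at the methoxy group and walk across the benzene ring to the sulfonyl group on its opposite side. That group's sulfur holds N7. N7 sits in a six-membered ring with C2, C3, C4, C5 and C6. C4 carries C1, a member of a cyclohexane ring with a methyl group at its far side. The moving part is the ring around N7: C6-C5-C4-C3-C2-N7. What happens here is a piperidine ring passing out of its chair. I take my numbers from a single source. Behind both geometries and energies stands OrbMol v2 (a neural network potential). I look at C4 first. In the chair, C1 on C4 is axial. A chair with an axial group need not be the lower of the ring's two chairs. The ring starts as a chair and finishes as a boat-like form.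

The forecaster saw only the drawing and the motion, and reasoned from the two ends of the ring. It took the nitrogen bearing the sulfonyl group as flattened and without an axial hydrogen, and judged torsions there softer than in a plain carbocycle, which would trim both the barrier and the cost of the boat-like form. It then saw the cyclohexyl group on C4 starting axial, in the less favourable chair, pressed against the axial hydrogens on C2 and C6. It reckoned that attractive dispersion between the cyclohexyl group and the ring would offset part of that penalty. It thought the boat-like form would release almost all the rest as the group on C4 moved toward a pseudo-equatorial position, while the transition state would release only part, as the flattening also eclipsed bonds near C4. From this it concluded that the barrier would fall below that of a plain six-membered ring and that the boat-like form would lie above the start, with the sulfonyl group and the methoxyphenyl ring as spectators.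

Now the calculation speaks. The potential aims to copy ωB97M-V/def2-TZVPD. I go to the energies. The zero is the starting form, with gas-phase electronic energy, except where stated. The ring makes a climb of 5.6 kcal/mol in electronic energy to the saddle point. One initial conformer underlies the barrier. The guess for the barrier in electronic energy, 8.5 kcal/mol, came out 2.9 kcal/mol too high. The thermal terms give 6.3 kcal/mol as the free energy of activation at 298 K (low modes after Grimme). Then I go to the end point. Counted from the start, the final form is 2.2 kcal/mol higher in electronic energy. For the end minus the start in electronic energy the forecast was 2.8 kcal/mol, 0.6 kcal/mol too high. In free energy at 298 K, end minus start is 2.9 kcal/mol. The ring then faces a barrier of 3.4 kcal/mol in electronic energy for the way back. I follow the geometry along the path. The ring's puckering amplitude moves from 0.58 Å through 0.62 Å in the transition state to 0.71 Å. The total of the bond angles around N7 moves from about 345° through 359° in the transition structure to about 355°. One limit stays with me. Other ways out of this chair, and the other chair, were not computed.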